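One reactant, `[H]/[N:8]=[C:5](O)/[C:6](O)=[CH:4]/O`, is a chain of four reacting atoms: N8, C5, C6 and C4. N8 carries one hydrogen and is drawn with a double bond to C5. C5 bears a hydroxyl group, C6 bears another, and C4, drawn with a double bond to C6, carries a third hydroxyl group and one hydrogen. The other reactant is `[H][H]`, two hydrogen atoms and nothing else.

The product `O/[C:5]([NH2:8])=[C:6](\O)[CH2:4]O` tells which bonds must change. Ha-Hb breaks. C4-Hb forms at one end of the chain and N8-Ha forms at the other end. Inside the chain, C5-N8 drops to a single bond, C4-C6 drops to a single bond, and C5-C6 rises to a double bond. The four chain atoms and the two hydrogens close a ring of six reacting atoms at the transition state.

Three things are open. Where on the path does the transition state lie? How do the three bonds to hydrogen stand relative to each other there? How high is the barrier?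

Two conventions are needed for what comes next. For the bonds, by bond order is meant the Wiberg bond order in the IAO basis, by charge the IAO charge. For the energies, unless something else is named, an energy here is an electronic energy at B3LYP-D3(BJ)/def2-SVP in the gas phase, and a barrier is counted from the complex of the two partners.

How many stages does the path have? The calculation finds that along the path the bonds change in one stage.

A point on the reactant side lets us look at the two hydrogens between the chain ends and at the bond that still joins them. The calculation gives that 27% into the stretch of the path in which the bonds change, the electronic energy at B3LYP-D3(BJ)/def2-SVP in the gas phase stands at 20.8 kcal/mol above the complex of the two partners; C4-Hb is 2.08 Å long (bond order 0.06), N8-Ha is 1.65 Å long (0.15), Ha-Hb is 0.80 Å long (0.82).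

Where does the top come? According to the calculation, the transition state comes at 58% of the stretch of the path in which the bonds change. As for its character, judged by how far the bond changes have come, the transition state is central.

How do the three bonds to hydrogen compare at the top? The calculation gives that Ha-Hb and N8-Ha are about equally far along at the transition state. For the carbon end, at the transition state, C4-Hb is less advanced than Ha-Hb.

Each of these bonds also has a midpoint of its own on the path. For the bond that breaks, Ha-Hb is half changed at 56% of the stretch of the path in which the bonds change. For the two that form, N8-Ha is half changed at 57% of that stretch, and C4-Hb is half changed at 68% of that stretch.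

How high is the top? The path of the calculation passes over a barrier in electronic energy above the complex of the two partners at B3LYP-D3(BJ)/def2-SVP in the gas phase that comes to 33.1 kcal/mol. On the same geometries the calculation also gives a barrier in electronic energy above the complex of the two partners at ωB97M-V/def2-TZVP//B3LYP-D3(BJ)/def2-SVP in the gas phase that comes to 37.8 kcal/mol.

What remains is the product side, where the thing to look at is the distance between the two hydrogens and the bonds each has to its chain end. The calculation gives that 95% into the stretch of the path in which the bonds change, the electronic energy at B3LYP-D3(BJ)/def2-SVP in the gas phase stands at 6.7 kcal/mol above the complex of the two partners; C4-Hb is 1.29 Å long (bond order 0.83), N8-Ha is 1.04 Å long (0.86), Ha-Hb is 1.55 Å long (0.04).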